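Nothing here is taken on trust until it has been read off a drawing: the first reaction is `[H]/N=[C:8]1\CN[C:10]1=O.[CH2:3]=[CH2:2]>>[H]/N=[C:8]1\CN[C:10](=O)[CH2:2][CH2:3]1`, and the second reaction is `C[C:4](O)=[O:6].O1[CH2:14][CH:7]1[CH3:11]>>C[C:4](O)([OH:6])[CH2:14]O[CH:7]=[CH2:11]`. Which barrier stands higher in electronic energy, that of ethene entering the four-membered ring or that of acetic acid joining the epoxide, and do the two still stand apart once free energy is reached?

Start with the first reaction, and count before naming anything. Its ring compound, `[H]/N=[C:8]1\CN[C:10]1=O`, has four ring atoms: C8, a methylene carbon, a nitrogen bearing a hydrogen, and C10. C8 carries an imine group, a double bond to a nitrogen that bears a hydrogen. C10 carries a carbonyl oxygen and is bonded to the ring nitrogen. That part of the ring is a cyclic amide. C8 and C10 are directly bonded, and that ring bond is the one to watch. The other reactant, `[CH2:3]=[CH2:2]`, is ethene: C2 and C3 joined by a double bond, each with its hydrogens.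

Now the changes, one at a time. C10-C8 breaks. C2-C10 forms, and C3-C8 forms. C2-C3 drops to a single bond. Test that list against the product, `[H]/N=[C:8]1\CN[C:10](=O)[CH2:2][CH2:3]1`. Walking round its ring from C8, one meets the methylene carbon, the ring nitrogen, C10, C2, C3 and then C8 again: six ring atoms. The imine group and the carbonyl oxygen are still there, on the same carbons. What is there at the end that was absent at the start is a pair of ring methylene groups between C10 and C8, in the place of the direct bond. At the saddle point the reacting atoms form a ring of four atoms: C2, C3, C8 and C10. The hydrogens of this reaction sit on the ring methylene carbon, on the two nitrogens and on the carbons of ethene.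

The second reaction deserves the same suspicion. Its acid, `C[C:4](O)=[O:6]`, is acetic acid: C4 bears a methyl group and a hydroxyl group, and it has a double bond to O6. The epoxide, `O1[CH2:14][CH:7]1[CH3:11]`, is propylene oxide: a three-membered ring of oxygen, C14 and C7. C14 is a methylene carbon, and C7 bears the methyl carbon C11, one of whose hydrogens is named H11.

Here two bonds form, two break, and two change their order. C14-C4 forms, and H11-O6 forms. C7-C14 breaks, and the epoxide ring is open. C11-H11 breaks. C7-C11 rises to a double bond, and C4-O6 drops to a single bond. The ring oxygen keeps both its bonds, to C14 and to C7. Test this list too, against `C[C:4](O)([OH:6])[CH2:14]O[CH:7]=[CH2:11]`. C4 now bears the methyl group, the old hydroxyl group, a new hydroxyl group made of O6 and the former H11, and C14. C14 is bonded to the oxygen, the oxygen to C7, and C7 and C11 make up a vinyl group. The end of the chain is thus a vinyl ether, and the carbonyl group is gone. At the saddle point the reacting atoms form a ring of six atoms: C4, O6, H11, C11, C7 and C14. The hydrogens of this reaction sit on the methyl group and the hydroxyl oxygen of the acid, and on C14, C7 and C11.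

Set the two drawings side by side. In each reaction a small ring opens at a carbon-carbon bond, and a carbon that starts with a double bond to oxygen gains a new carbon-carbon bond. Neither drawing carries a formal charge. The first reaction ends with a ring and with its carbonyl group in place; the second ends with an open chain and with no carbonyl group. The two differ in much else besides, from ring size to the groups on each carbon.

At the changing bonds themselves, one or more of the bonds that form or break in the second reaction end at a hydrogen atom, in the first reaction none does; both start from two molecules and end as one; the two are paired because their electronic barriers lie within 5.0 kcal/mol, their heavy atoms within three, they share no molecule and are not of one class.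

All barriers here stand at ωB97M-V/def2-TZVP on geometries from B3LYP-D3(BJ)/def2-SVP in the gas phase; each barrier is counted from the separated molecules. Temperature 298.15 K; zero-point and thermal terms from a frequency calculation at B3LYP-D3(BJ)/def2-SVP.

The first reaction's barrier in kcal/mol: electronic energy 69.9; with zero-point energy 70.6; enthalpy 69.8; free energy (harmonic, 1 atm) 81.5; free energy (low modes after Grimme, 1 M) 79.8. For the second reaction, in kcal/mol: 71.8 in electronic energy, 69.2 with zero-point energy, 68.5 as an enthalpy, 82.3 as a free energy (harmonic, 1 atm), 80.4 as a free energy (low modes after Grimme, 1 M).

At 298.15 K a move of the standard state from 1 atm to 1 M takes 1.9 kcal/mol (RT ln 24.46) off both free-energy barriers: two molecules become one saddle point in each reaction. Apart from the standard state, the last step moves the first reaction's barrier by +0.2 and the second's by 0.0 kcal/mol: the low modes' treatment after Grimme.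

In electronic energy the second reaction's barrier is the higher by 1.9 kcal/mol; in free energy (low modes after Grimme, 1 M) the two lie within 1.0 kcal/mol of each other: the gap has closed to within that mark. Zero-point energy gives +3.3, the step to enthalpy -0.1, the step to free energy -2.1 and the last step +0.2 kcal/mol to the first reaction's barrier less the second's: in sum +1.3 kcal/mol, from -1.9 kcal/mol in electronic energy to -0.6 kcal/mol in free energy (low modes after Grimme, 1 M); a plus raises the first reaction's barrier against the second's. Of the four steps zero-point energy moves the gap most; that step leads in 57 of every 100 pairs of this kind (a hydrogen at the changing bonds in one reaction alone; both from two molecules to one) chosen as this one is, computed alike, in which one step leads at all; what zero-point energy gives, the step to free energy takes back in part. Adding zero-point energy moves the second reaction's barrier by -2.6 and the first reaction's by +0.7 kcal/mol: the second reaction's step is the lower.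

C11-H11 sits in the methyl group that C7 carries in the epoxide as drawn. Before anything changes the first reaction has eight bonds to hydrogen as drawn, the second ten. The first reaction has eight modes above 2,500 cm-1 in the two separate molecules and eight at the saddle point; the second has ten and nine; in both the first count equals the number of bonds to hydrogen atoms; in the second reaction one bond to hydrogen breaks, C11-H11, and one such mode is missing at the saddle point; in the first reaction none breaks and none is missing. The first reaction's zero-point step has -0.2 from the modes above 2,500 cm-1 and +0.9 kcal/mol from all other modes together, the second's -4.1 and +1.5 kcal/mol: the part of the modes above 2,500 cm-1 is the lower in the second reaction. As in 67 of 100 pairs of this kind, the reaction with a hydrogen among the atoms whose bonds form or break has the lower zero-point step; this share is counted over all pairs of the kind, and asks only which zero-point step is the lower. Stretches of bonds to hydrogen make up the modes above 2,500 cm-1; the second reaction's saddle point has one such stretch fewer than the two separate molecules, that of the bond to hydrogen that breaks, and that stretch's zero-point energy comes off the barrier; the modes above 2,500 cm-1 put 3.9 kcal/mol between the two zero-point steps, and all other modes together close 0.6 kcal/mol of that gap again.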